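`FC(F)[C:9]#[CH:2].C[B:8](Cl)[Cl:3]`

The question is how high the barrier of this step stands, and which number that word names. On the alkyne, C9 bears the difluoromethyl group and C2 bears a hydrogen; on the other molecule, B8 bears a methyl group and two chlorine atoms, one of them Cl3. The step as drawn is `FC(F)[C:9]#[CH:2].C[B:8](Cl)[Cl:3]>>C[B:8](Cl)/[CH:2]=[C:9](/C(F)F)[Cl:3]`. Two bonds form, C2-B8 and C9-Cl3, and one breaks, B8-Cl3. C2-C9, drawn triple on the left, is drawn double on the right. The step drawn here, read from left to right, is a haloboration of an alkyne, boron and the halogen adding to one side over four centres.

Three things stay open. How high does the saddle point stand in each kind of energy? From which minimum or limit is it counted? Where does the step end?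

Here the level is ωB97M-V/def2-TZVP//B3LYP-D3(BJ)/def2-SVP in the gas phase, energies are told in electronic energy and a barrier is measured from the separated molecules, save where something else is named. The plain count for the saddle point is a 20.4 kcal/mol barrier at ωB97M-V/def2-TZVP//B3LYP-D3(BJ)/def2-SVP in the gas phase, in electronic energy, above the separated molecules. With zero-point energy included, the step has a 21.1 kcal/mol barrier at ωB97M-V/def2-TZVP//B3LYP-D3(BJ)/def2-SVP in the gas phase, in electronic energy with zero-point energy, above the separated molecules. For the same pair of kinds, going from electronic energy to electronic energy with zero-point energy at B3LYP-D3(BJ)/def2-SVP in the gas phase moves the barrier, counted from the separated molecules, by 0.7 kcal/mol: the two values count as about the same. The enthalpy of activation is the enthalpy of the saddle point minus that of the starting species, which adds thermal vibrational, rotational and translational terms to the electronic energy and zero-point energy. On that scale the step has a 20.6 kcal/mol barrier at ωB97M-V/def2-TZVP//B3LYP-D3(BJ)/def2-SVP in the gas phase, in enthalpy, above the separated molecules. Going from electronic energy to enthalpy at B3LYP-D3(BJ)/def2-SVP in the gas phase moves the barrier, counted from the separated molecules, by 0.2 kcal/mol: the two values count as about the same.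

What happens on the way to free energy? In the harmonic treatment the step has a 34.1 kcal/mol barrier at ωB97M-V/def2-TZVP//B3LYP-D3(BJ)/def2-SVP in the gas phase, in free energy (harmonic, 1 atm), above the separated molecules. Going from electronic energy to free energy (harmonic, 1 atm) at B3LYP-D3(BJ)/def2-SVP in the gas phase raises the barrier, counted from the separated molecules, by 13.7 kcal/mol. Two other choices lie inside free energy: the treatment of the low modes and the standard state. With the low modes after Grimme, the step has a 34.6 kcal/mol barrier at ωB97M-V/def2-TZVP//B3LYP-D3(BJ)/def2-SVP in the gas phase, in free energy (low modes after Grimme, 1 atm), above the separated molecules. With the harmonic treatment at the molar standard state, the step has a 32.2 kcal/mol barrier at ωB97M-V/def2-TZVP//B3LYP-D3(BJ)/def2-SVP in the gas phase, in free energy (harmonic, 1 M), above the separated molecules. With both choices made, the count stands at a 32.7 kcal/mol barrier at ωB97M-V/def2-TZVP//B3LYP-D3(BJ)/def2-SVP in the gas phase, in free energy (low modes after Grimme, 1 M), above the separated molecules.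

Up to here every count began at the separated molecules. The two partners also form a complex at the reactant end of the path, a starting point of its own. Here the step has a 24.5 kcal/mol barrier at ωB97M-V/def2-TZVP//B3LYP-D3(BJ)/def2-SVP in the gas phase, in electronic energy, above the complex of the two partners. The same minimum, in free energy at the molar standard state, gives a 27.5 kcal/mol barrier at ωB97M-V/def2-TZVP//B3LYP-D3(BJ)/def2-SVP in the gas phase, in free energy (harmonic, 1 M), above the complex of the two partners. How far apart do the two zeros lie? Counted from the complex of the two partners the barrier in electronic energy at B3LYP-D3(BJ)/def2-SVP in the gas phase is 6.8 kcal/mol higher than counted from the separated molecules. One caution: in a basis of this size each partner borrows the other's basis functions once the two are close, which lowers the complex and the transition state by a few kcal/mol against the separated molecules (basis-set superposition).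

Where does the step lead? The end of the path is `CB(Cl)/C=C(\Cl)C(F)F`. The step has a reaction energy of -16.6 kcal/mol at B3LYP-D3(BJ)/def2-SVP in the gas phase, in electronic energy, between the minima at the two ends of the path. The step has a reaction energy of -15.5 kcal/mol at ωB97M-V/def2-TZVP//B3LYP-D3(BJ)/def2-SVP in the gas phase, in electronic energy, between the minima at the two ends of the path.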